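In `C/[CH:6]=[CH:8]/[CH2:3][O:11][c:12]1[cH:4][cH:10][c:13](C(F)(F)C(F)(F)F)[cH:2][cH:1]1>>C[C@@H:6]([CH:8]=[CH2:3])[C@@H:4]1[C:12](=[O:11])[CH:1]=[CH:2][C:13](C(F)(F)C(F)(F)F)=[CH:10]1`, C4-C6 forms. O11-C3 breaks. The step drawn here, read from left to right, is a Claisen-type [3,3]-sigmatropic rearrangement of an allyl vinyl or allyl aryl ether, sulfide or amine. The reactant is an aryl ether. O11 joins C12 of a benzene ring to C3, the methylene end of a butenyl chain. C3 is bonded to C8, and C8-C6 is the double bond of the chain, drawn trans, with a methyl group and one hydrogen on C6. In the ring, C4 is a neighbour of C12 and bears one hydrogen; C10 stands between C4 and C13, and C13, across the ring from C12, carries a pentafluoroethyl group. C2 and C1 complete the ring back to C12. Along with the two bonds named, C12-O11 rises to a double bond, C3-C8 rises to a double bond and C8-C6 drops to a single bond. Within the ring, C4-C12, C4-C10, C1-C12 and C2-C13 drop to single bonds, while C10-C13 and C2-C1 rise to double bonds. At the saddle point, six of the labelled atoms form a ring of chair shape. The product is a cyclohexadienone: C12 is now a ketone carbon, and C4 is a saturated ring carbon with one hydrogen and the new bond to C6, which bears the methyl group, one hydrogen and a vinyl group ending in C3. Both C4 and C6 are drawn as stereocentres. Both barriers count from the reactant at its lowest located minimum, at B3LYP-D3(BJ)/def2-SVP in the gas phase, with geometries and harmonic frequencies of that level; in this class one molecule passes through the saddle point. A barrier with zero-point energy is the electronic barrier plus the change in the energy that vibrations retain at absolute zero. This step has an electronic barrier of 33.8 kcal/mol; with zero-point energy it stands at 32.2 kcal/mol: a correction of -1.6 kcal/mol. Four in five of 2,211 counted steps of the class show a correction from -1.8 kcal/mol to -0.9 kcal/mol, median -1.4 kcal/mol; this step's correction lies inside that range. To estimate a further step of this class, take 1.4 kcal/mol off its electronic barrier and expect to be within 0.5 kcal/mol, as for at least four in five counted steps. What the median correction gives here, 32.4 kcal/mol, misses the computed 32.2 kcal/mol by 0.2 kcal/mol: inside the margin.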